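Pyridine, `c1cc[n:3]cc1`, holds N3 in a six-membered ring, with no hydrogen and no formal charge on that atom. In the peracid, `CC(C)[C:6](=[O:7])[O:8][OH:9]`, an isopropyl group stands on the carbonyl carbon C6, O7 is the carbonyl oxygen, and a peroxy chain runs from C6 through O8 to O9, which bears H9. The whole step reads `c1cc[n:3]cc1.CC(C)[C:6](=[O:7])[O:8][OH:9]>>c1cc[n+:3]([O-:9])cc1.CC(C)[C:6]([OH:7])=[O:8]`.

The step drawn here, read from left to right, is an oxidation of a pyridine at nitrogen to its N-oxide by a peracid.

What stands on the product side? The ring molecule `[O-:9][n+:3]1ccccc1` carries a formal plus charge on N3 and a formal minus charge on O9. Its partner `CC(C)C(=O)O` is isobutyric acid, a carboxylic acid.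

Which bonds are new? N3-O9 forms, and O9 is now the oxygen on the ring nitrogen. H9-O7 forms as well, and it is the hydroxyl bond of the acid.

Which bonds are gone? O9-O8 breaks, and the peroxy chain is lost with it. O9-H9 breaks too, and O9 keeps neither of its two former partners.

What becomes of the two oxygens on C6? C6-O7 drops to a single bond. O8-C6 rises to a double bond, and O8, once a member of the peroxy chain, is the carbonyl oxygen of the acid.

The class is one in which two molecules become two others; the two reaction energies told here are taken between the separate, relaxed molecules of the two sides, as the product side's energy less the reactant side's; energies, geometries and harmonic frequencies alike come from B3LYP-D3(BJ)/def2-SVP, gas phase; the free energies refer to 298.15 K and to ideal gases at 1 atm each; by the entropy term is meant minus the temperature times the step's change of entropy: plus where entropy falls, minus where it rises.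

A correction of +1.1 kcal/mol leads from this step's reaction energy of -25.8 kcal/mol in electronic energy to -24.7 kcal/mol in free energy.

As many molecules come out as went in, so free motion is neither won nor lost to speak of: the entropy term alone comes to +0.7 kcal/mol; beside the entropy term stands +0.4 kcal/mol of zero-point energy and thermal enthalpy.

Taking every class together, over 2,488 computed steps in which two molecules become two others, none larger than 24 non-hydrogen atoms, the corrections have their median at +1.9 kcal/mol; -0.1 kcal/mol to +3.9 kcal/mol holds four in five; so the rule by the count of molecules reads, for a step of no known class: its electronic reaction energy unchanged, with 3.9 kcal/mol as the margin. A step run backwards has the opposite correction, though, so that estimate holds only for steps like those counted.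

+1.0 kcal/mol is the median correction of 58 counted steps of this one class; four in five of them lie from +0.8 kcal/mol to +1.7 kcal/mol; the step told here stands inside that range.

The class's rule gives a further step's reaction energy in free energy as its electronic reaction energy plus 1.0 kcal/mol, and its margin is 0.7 kcal/mol, and at least four in five of the counted corrections lie that near the median; the two margins come from how far the corrections scatter; the error of the level itself is in neither; this class's margin exceeds half of its median correction (0.7 kcal/mol against 1.0 kcal/mol): four in five counted steps are corrected the same way, by anything from +0.8 kcal/mol to +1.7 kcal/mol, so the class's rule gives the sign rather than the amount.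

Worked on this step, the rule by the count of molecules keeps -25.8 kcal/mol; the calculation has -24.7 kcal/mol; the two lie 1.1 kcal/mol apart, inside the count's margin of 3.9 kcal/mol.

The class's rule yields -25.8 kcal/mol plus 1.0 kcal/mol, that is -24.8 kcal/mol, and leaves 0.1 kcal/mol to the computed -24.7 kcal/mol: inside the class's margin of 0.7 kcal/mol; the nearer estimate is the class's.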